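The molecule holds an aminobenzonitrile ring, a central benzene ring and a morpholine ring, joined in a line by direct bonds: `c1[c:1]([C@H:4]2[CH2:2][O:7][CH2:8][CH2:5][NH:3]2)cccc1-c1cc(C#N)c(cc1)N`. On the outer ring the nitrile and the amino group occupy neighbouring carbons, and the link to the central ring stands para to the amino group. The central ring is substituted meta, and at C1 it carries the morpholine through the bond C1-C4. OrbMol v2 (a neural network potential) gave energies and structures. The folding part is the ring path C4-C2-O7-C8-C5-N3, closed by the bond N3-C4. What happens here is a morpholine ring passing out of its chair. Every ring atom takes part in the fold. C4 lies between N3 and C2 and bears the whole biaryl unit, while N3 bears H3 and O7 lies across the ring from N3. C2, C8 and C5 are methylene carbons. The aromatic rings ride along on C4 as passengers.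

The drawing leaves several questions open. In which chair does the path begin, with C1 axial or equatorial on C4, and how does H3 stand on N3? The chair is the one in which C1 on C4 is equatorial and H3 on N3 is axial. What form does the ring reach at the end of the path? A chair lies at the start and a twist-boat at the end. How deep is the pucker at each stage? In the chair the ring's puckering amplitude is 0.55 Å, at the transition state 0.55 Å, in the twist-boat 0.76 Å. What happens at the nitrogen along the way? The sum of the three bond angles at N3 goes from about 330° in the chair to 327° at the saddle point and to about 325° in the twist-boat. The potential imitates ωB97M-V with def2-TZVPD. The energies follow along this same path. Numbers mean gas-phase electronic energy, counted from the starting form, unless noted. The passage out of the chair takes a climb of 9.9 kcal/mol in electronic energy to the saddle point and carries 9.6 kcal/mol as the free energy of activation at 298 K (Grimme's treatment of low modes). The path began from one initial conformer. The profile also contains a return barrier of 5.3 kcal/mol in electronic energy. Counted from the start, the final form is 4.6 kcal/mol higher in electronic energy. In free energy at 298 K the end lies at 4.4 kcal/mol against the start. Other ways out of this chair, and the other chair, were not computed.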